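`C/[N+:10]([CH2-:6])=[CH:8]/[C:4](C)=[O:9].Br[C:3]#[CH:2]`

The two reactions differ in one group: the substituent on C3 of the alkyne is bromine in one and a 2-pyridyl ring in the other. The bromo member is drawn as `C/[N+:10]([CH2-:6])=[CH:8]/[C:4](C)=[O:9].Br[C:3]#[CH:2]>>C[N:10]1[CH2:6][CH:2]=[C:3](Br)[C@H:8]1[C:4](C)=[O:9]`, and the 2-pyridyl member as `C/[N+:10]([CH2-:6])=[CH:8]/[C:4](C)=O.c1ccc([C:3]#[CH:2])nc1>>C[N:10]1[CH2:6][CH:2]=[C:3](c2ccccn2)[C@H:8]1[C:4](C)=O`. Both share the partner `[CH2-:6]/[N+:10](C)=[CH:8]\[C:4](C)=[O:9]`, in which N10 bears a methyl group, the negatively charged methylene end C6 and a double bond to C8. C8 in turn carries the acetyl group, with C4 as its carbonyl carbon. Two bonds must form, C8-C3 and C6-C2. The product is a five-membered ring holding one nitrogen atom, and the triple bond of the alkyne appears there as a ring double bond, while the N10-C8 double bond becomes a single bond. The varied group sits directly on a reacting atom, C3. C2, the other alkyne carbon, bears hydrogen.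

What does replacing bromine by the 2-pyridyl ring do to the barrier? How far has each new bond come at each transition state? For the energies, the level is ωB97M-V/def2-TZVP//B3LYP-D3(BJ)/def2-SVP in the gas phase and the energies are given in electronic energy, unless something else is named; a barrier is counted from the separated molecules. In the calculation, going from the bromo member to the 2-pyridyl member lowers the barrier in electronic energy above the separated molecules at ωB97M-V/def2-TZVP//B3LYP-D3(BJ)/def2-SVP in the gas phase by 2.9 kcal/mol, from 5.2 kcal/mol to 2.3 kcal/mol.

Now to the two transition states, where by bond order is meant the Wiberg bond order in the IAO basis, at B3LYP-D3(BJ)/def2-SVP. The group stands on C3. The bond to take up now is C8-C3, which ends on that carbon. C8-C3 at the transition state of the 2-pyridyl member, 2.69 Å, is longer than that bond at the transition state of the bromo member, 2.53 Å. As for progress along this bond, the share of its change in bond order that C8-C3 has made at the transition state of the bromo member, 18%, is larger than that at the transition state of the 2-pyridyl member, 12%.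

Then comes C6-C2, formed at the alkyne carbon bearing hydrogen. C6-C2 at the transition state of the bromo member, 2.43 Å, is longer than that bond at the transition state of the 2-pyridyl member, 2.21 Å. Its progress is set out in the same way: the share of its change in bond order that C6-C2 has made at the transition state of the bromo member, 22%, is smaller than that at the transition state of the 2-pyridyl member, 30%.

Which of the two bonds is further along within each member? At the transition state of the bromo member, C6-C2 and C8-C3 are about equally far along. By contrast, at the transition state of the 2-pyridyl member, C8-C3 is less advanced than C6-C2. And where do these saddle points stand on the path? The transition state is early in both members.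

Where does each step end? Both end in the ring drawn above, and the reaction energy in electronic energy between the separate, relaxed molecules of the two sides at ωB97M-V/def2-TZVP//B3LYP-D3(BJ)/def2-SVP in the gas phase for the bromo member, -77.7 kcal/mol, is lower than that for the 2-pyridyl member, -75.2 kcal/mol. A second pair of barrier values comes from the geometry optimisations: the barrier in electronic energy above the separated molecules at B3LYP-D3(BJ)/def2-SVP in the gas phase for the 2-pyridyl member, -2.9 kcal/mol, is lower than that for the bromo member, 1.5 kcal/mol.

Does the C6-C2 distance at the transition state go along with the barrier here?

In this pair the lower barrier in electronic energy above the separated molecules at ωB97M-V/def2-TZVP//B3LYP-D3(BJ)/def2-SVP in the gas phase goes with the shorter C6-C2 distance at the transition state.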